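`[Au+:5]<-1(<-[C:1](C)#[C:4]1c1c([NH2:3])c2c(c3c1cn[nH]3)c(c(C(OCC)=O)[nH]2)-c1ccccc1)<-[P:2](C)(C(C)(C)C)C(C)(C)C`

The organic partner is a methyl alkyne, C1-C4, carried on a benzene ring fused to a pyrazole and to a pyrrole bearing a phenyl group and an ethyl ester; it sits side-on on Au5, and the amine N3 stands on the ring carbon beside the alkyne: `[Au+:5]<-1(<-[C:1](C)#[C:4]1c1c([NH2:3])c2c(c3c1cn[nH]3)c(c(C(OCC)=O)[nH]2)-c1ccccc1)<-[P:2](C)(C(C)(C)C)C(C)(C)C>>[Au:5](<-[P:2](C(C)(C)C)(C(C)(C)C)C)[C:4]1=[C:1](C)[NH2+:3]c2c3c(c4[nH]ncc4c12)c(c([nH]3)C(=O)OCC)-c1ccccc1`. The step is the attack of an ortho heteroatom on an aryl alkyne bound to gold. The ligands of Au5 at the start include di-tert-butylmethylphosphine, and the whole is a cation with one charge, treated without a counterion. The origin of both energies and geometries is a neural network potential named OrbMol v2. By the drawing, C1-N3 forms, and Au5-C1 breaks. In the end form N3, still carrying its hydrogens, lies in a new ring with C1 and C4, and Au5 holds C4 and the phosphorus P2.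

The forecaster saw the structures, the type of step, the method and a remark on the start, and no number. The forecaster judged the cation a moderate electrophile, as the strongly donating phosphine weakened activation of the alkyne while its tert-butyl groups added little direct cost, and it rated N3 only a fair nucleophile, its electrons being partly shared with the electron-rich fused ring. It took the endo closure as the main difficulty, reasoning that N3 had to reach C1 across the ring at an angle constrained by the rigid aromatic frame while the alkyne had to bend. It expected the methyl on C1 to hinder the attack a little yet help carry positive charge, and it saw C4, bearing the aryl frame, as a natural site for the metal to slip towards. With no base present, it reasoned, the proton stayed on N3 and the charge sat on a strained ammonium, and it weighed against this the new carbon-nitrogen and metal-vinyl bonds and some stabilisation from the electron-rich rings and the gold fragment. It therefore expected an overall change close to thermoneutral, perhaps slightly uphill, and a saddle central to slightly late, with Au5-C1 stretched well beyond its side-on length.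

OrbMol v2 aims to copy ωB97M-V/def2-TZVPD, and a small network taught at that level on similar steps corrected the electronic energies. Zero-point energy is left out of the electronic energies. Gas-phase electronic energy is meant, counted from the starting minimum. The path carries a barrier that comes to 16.5 kcal/mol. The path was followed from one initial conformer. On the barrier the forecaster said 19.0 kcal/mol, which is 2.5 kcal/mol too high. Counted from the start, the final form is 1.7 kcal/mol lower, and the path has a return barrier of 18.2 kcal/mol. The guess for end minus start, 2.0 kcal/mol, lay 3.7 kcal/mol too high.

Au5-C4 goes from 2.32 Å in the first minimum to 2.11 Å at the transition state and to 2.07 Å in the second minimum, and in the first minimum C4-C1 is 1.23 Å, at the saddle point 1.26 Å, in the second minimum 1.33 Å. In the first minimum the angle Au5-C4-C1 is 74°, at the transition state 107°, in the second minimum 128°, and the angle P2-Au5-C4 passes from 175° at the saddle to 178° in the second minimum. C1-N3 goes from 2.28 Å at the transition state to 1.52 Å in the second minimum. The guess for C1-N3 at the saddle, 1.97 Å, turned out 0.31 Å too short. Au5-C1 is 2.30 Å in the first minimum, 2.74 Å in the transition structure and 3.07 Å in the second minimum. The guess for Au5-C1 in the transition structure, 2.75 Å, lay 0.01 Å too long.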